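`O=[N+]([O-])c1cccc([N:3]2[C:5](=O)[CH2:8][CH2:9]2)c1`

Let us start with the bonds. C8-C5 breaks and C9-N3 breaks. Between them, C8-C9 rises to a double bond, and N3-C5 rises to a double bond. That is the whole bookkeeping, so let us put the structures on the board.

Our reactant is `O=C1CCN1c1cccc([N+](=O)[O-])c1`, and with labels it reads `O=[N+]([O-])c1cccc([N:3]2[C:5](=O)[CH2:8][CH2:9]2)c1`. The ring has four members: N3, C5, C8 and C9. N3 carries the aryl group, which has a nitro group in the meta position. C5 is the carbonyl carbon, and C8 and C9 are the two methylene carbons. When the two ring bonds are gone, the ring has come apart into two fragments. N3 and C5 stay with the aryl group and the oxygen and give `O=C=Nc1cccc([N+](=O)[O-])c1`. C8 and C9 leave as `C=C`. The nitro group and the aryl ring keep every bond as drawn.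

What do we want to know? How high is the saddle point above the ring? How does that number read when we keep our structures and ask other levels for the energy? And where do the two fragments lie against the ring we started from?

We need a convention before any energy goes on the board: what follows is electronic energy at B3LYP-D3(BJ)/def2-SVP in the gas phase wherever nothing else is named, with each barrier counted from the reactant at its lowest located minimum.

For the climb itself we write down a barrier of 58.0 kcal/mol in electronic energy above the reactant at its lowest located minimum at B3LYP-D3(BJ)/def2-SVP in the gas phase. Now we go through the other levels by name, one functional after another. Leaving out the dispersion term, we get a barrier of 57.7 kcal/mol in electronic energy above the reactant at its lowest located minimum at B3LYP/def2-SVP//B3LYP-D3(BJ)/def2-SVP in the gas phase. Next on the board comes a barrier of 62.6 kcal/mol in electronic energy above the reactant at its lowest located minimum at M06-2X/6-31G(d)//B3LYP-D3(BJ)/def2-SVP in the gas phase. The same functional with the other basis set yields a barrier of 60.3 kcal/mol in electronic energy above the reactant at its lowest located minimum at M06-2X/def2-TZVP//B3LYP-D3(BJ)/def2-SVP in the gas phase.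

Now the products, in the same order. The calculation finds a reaction energy in electronic energy between the separate, relaxed molecules of the two sides at B3LYP-D3(BJ)/def2-SVP in the gas phase that comes to 22.5 kcal/mol. Beside it we note a reaction energy in electronic energy between the separate, relaxed molecules of the two sides at B3LYP/def2-SVP//B3LYP-D3(BJ)/def2-SVP in the gas phase that comes to 17.5 kcal/mol. Then we have a reaction energy in electronic energy between the separate, relaxed molecules of the two sides at M06-2X/6-31G(d)//B3LYP-D3(BJ)/def2-SVP in the gas phase that comes to 26.7 kcal/mol. The fourth entry is a reaction energy in electronic energy between the separate, relaxed molecules of the two sides at M06-2X/def2-TZVP//B3LYP-D3(BJ)/def2-SVP in the gas phase that comes to 20.4 kcal/mol.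

Last, the shifts of the barrier against our own level. On the dispersion term: at B3LYP-D3(BJ)/def2-SVP, in electronic energy, the D3(BJ) dispersion term moves the barrier, counted from the reactant at its lowest located minimum, by 0.3 kcal/mol, which counts as about the same. For the next level, in electronic energy in the gas phase, the change from B3LYP-D3(BJ)/def2-SVP to M06-2X/6-31G(d)//B3LYP-D3(BJ)/def2-SVP raises the barrier, counted from the reactant at its lowest located minimum, by 4.6 kcal/mol. And finally, in electronic energy in the gas phase, the change from B3LYP-D3(BJ)/def2-SVP to M06-2X/def2-TZVP//B3LYP-D3(BJ)/def2-SVP raises the barrier, counted from the reactant at its lowest located minimum, by 2.2 kcal/mol.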